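Start with what the forecaster could see: the structures, the bonds that change, the level, the medium and what was asked. It saw no number of the calculation. The step as drawn is `C[C:8](C)=[C:4](O)/[C:5](N)=[CH:6]\N>>C[C:8]1(C)[C:4](O)=[C:5](N)[C@H:6]1N`.

Reading the drawing: C8 carries two methyl groups and is double-bonded to C4, which bears a hydroxyl group. C4 is joined to C5, which bears an amino group, and C5 is double-bonded to C6, which bears a second amino group and a hydrogen. The chain ends C8 and C6 join in C8-C6, the one bond that forms, and a ring of four atoms closes: C8, C4, C5, C6. Nothing breaks as drawn. C4-C8 drops to a single bond, C5-C6 drops to a single bond, and C4-C5 rises to a double bond. In the drawn product C8 is a ring carbon with four carbon neighbours.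

From these structures the forecaster reasoned that this was a thermal four-electron ring closure of a diene. The forecaster thought that closing a diene to a four-membered ring should be costly, because one pi bond would be traded for a sigma bond in a small ring. It expected the step to be uphill. The forecaster argued that the two methyl groups on C8 should push the termini together and trim the barrier, but the premise is mistaken: C8 is itself a terminus, and the inward methyl crowds the other end instead of bringing it closer. It expected the amino group on C6 to raise the energy of the diene pi system and make the termini more willing to pyramidalize. The forecaster concluded that the barrier should lie below that of an unsubstituted diene. The forecaster reasoned that an uphill step should give a transition state looking like the ring more than the open diene. It expected the new bond to be fairly well developed there and the termini strongly twisted. The forecaster guessed a late transition state. It guessed a C8-C6 distance to go with that.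

On to the calculation. The path has a single stage, with a single imaginary frequency of 428i cm-1.

Geometry comes next. In the ring itself the calculation has C8-C6 measuring 1.60 Å at the product end of the path. Back along the path the optimised structure shows C8-C6 measuring 2.26 Å at the transition state. The forecast of 2.10 Å for C8-C6 is 0.16 Å shorter than the calculated value.

Charges and bond orders now, where by bond order is meant the Wiberg bond order in the IAO basis, by charge the IAO charge. For the two carbons that join, the calculation has a charge of -0.06 e on C8 at the reactant end of the path and then a charge of 0.01 e on C8 at the transition state. The partner carbon shows a charge of -0.06 e on C6 at the reactant end of the path and then a charge of -0.05 e on C6 at the transition state.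

Now the bonds themselves. The optimised structure has C8-C6 with a bond order of 0.47 and C4-C8 with a bond order of 1.23. The other two changing bonds appear as C4-C5 with a bond order of 1.46 and C5-C6 with a bond order of 1.23. For the new bond, C8-C6 has made 49% of its change in bond order. The blind forecast that the transition state would be late does not hold: this is a central transition state.

Energies come last. The level is B3LYP-D3(BJ)/def2-SVP in the gas phase and the energies are given in electronic energy, unless something else is named; a barrier is counted from the minimum at the reactant end of the path. For the step overall the calculation has a reaction energy of 15.0 kcal/mol in electronic energy between the minima at the two ends of the path at B3LYP-D3(BJ)/def2-SVP in the gas phase. The climb comes out as a barrier in electronic energy above the minimum at the reactant end of the path at M06-2X/def2-TZVP//B3LYP-D3(BJ)/def2-SVP in the gas phase that comes to 53.0 kcal/mol. A second figure for the climb is a barrier in electronic energy above the minimum at the reactant end of the path at ωB97M-V/def2-TZVP//B3LYP-D3(BJ)/def2-SVP in the gas phase that comes to 51.2 kcal/mol. The geometry's own functional leaves a barrier in electronic energy above the minimum at the reactant end of the path at B3LYP-D3(BJ)/def2-SVP in the gas phase that comes to 50.1 kcal/mol. The blind forecast of 36.0 kcal/mol for the barrier in electronic energy above the minimum at the reactant end of the path at B3LYP-D3(BJ)/def2-SVP in the gas phase lies 14.1 kcal/mol under the calculated value.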